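Bonds to break and bonds to change stand in the reaction as drawn, `CC(=O)[C:7]1=[CH:2][CH2:8][O:3][C:5](=O)[CH2:4]1>>CC(=O)[C:7]([CH:2]=[CH2:8])=[CH2:4].O=[C:5]=[O:3]`: C4-C5 and C8-O3 break, C4-C7, C2-C8 and O3-C5 each rise to a double bond, and C7-C2 drops to a single bond. As drawn, from left to right, this step is a retro-hetero-Diels-Alder loss of carbon dioxide from a 3,6-dihydro-2-pyranone to a diene. The reactant `CC(=O)[C:7]1=[CH:2][CH2:8][O:3][C:5](=O)[CH2:4]1` is a six-membered cyclic ester: O3 links C5, the carbonyl carbon of the ester group, to the methylene carbon C8, and the ring runs on from C8 through C2 and C7 to the methylene carbon C4, which is bonded to C5. C2 bears one hydrogen, and neither C4 nor C8 carries any substituent beyond hydrogen. C5 comes away with O3 and its carbonyl oxygen as `O=C=O`. The four carbons C4, C7, C2 and C8 make up the chain of the diene `[CH2:8]=[CH:2][C:7](=[CH2:4])C(C)=O`. C4 and C8 are the two termini of that diene, and the acetyl group stands on its inner carbon C7, next to the terminus C4. The structures are the gas-phase ones throughout, and a solvent model is laid on them in single-point calculations; all barriers rest on electronic energies from B3LYP-D3(BJ)/def2-SVP; the zero of every barrier is the reactant at its lowest located minimum. From the gas phase to a conductor-like polarizable continuum model of toluene this step's barrier goes from 41.7 kcal/mol to 41.5 kcal/mol; that makes a shift of -0.2 kcal/mol. In the class as counted, 493 steps, the median of the shifts is -1.2 kcal/mol, and -2.2 kcal/mol to -0.4 kcal/mol is the span of eight in ten; this step belongs to those counted and lies above that span. Where a further step of this class comes in, take 1.2 kcal/mol off its barrier in the gas phase to estimate the one in the conductor-like model of toluene, the margin being 1.0 kcal/mol (so far does the span reach from its median); no error of a continuum model is in that margin, only the spread of the shift; with 1.0 kcal/mol of margin on 1.2 kcal/mol, eight cases of ten share the sign of the shift, while its size runs from -2.2 kcal/mol to -0.4 kcal/mol. Taking this step as the case, 41.7 kcal/mol less 1.2 kcal/mol is 40.5 kcal/mol; in the conductor-like model of toluene the calculation finds 41.5 kcal/mol, and that leaves 1.0 kcal/mol, inside the margin; the barrier in the gas phase, left as it is, lies 0.2 kcal/mol from the value computed in the conductor-like model of toluene: nearer than the rule's estimate; the margin goes by the span's longer side, so a step past the end that lies nearer the median may still be inside it.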